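`C/[CH:9]=[CH:4]/[CH2:5][SiH2:2]c1ccc(C#N)cc1`

Si2-C9 has to form and Si2-C5 has to break, and in the same step C5-C4 rises to a double bond while C4-C9 drops to a single bond. Those four bonds are the whole job: silicon leaves one end of the three-carbon unit C5, C4, C9 and ends up on the other end, and the double bond moves over by one position.

The starting material is `C/C=C/C[SiH2]c1ccc(C#N)cc1`, with its reacting atoms labelled as `C/[CH:9]=[CH:4]/[CH2:5][SiH2:2]c1ccc(C#N)cc1`. Read it from the left: a methyl group sits on C9, C9 is double-bonded to C4, C4 is joined to the methylene carbon C5, and C5 carries the silicon, Si2. The double bond is drawn trans, with the methyl group and C5 on opposite sides of it. C9 and C4 each hold one hydrogen, and C5 holds two. Si2 holds four groups: C5, two hydrogens and a benzene ring. That ring carries a cyano group at the position opposite silicon.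

The product is `[CH2:5]=[CH:4][C@H:9](C)[SiH2:2]c1ccc(C#N)cc1`. Si2 now sits on C9, and it has kept its two hydrogens and its cyano-bearing ring. C9 also keeps its methyl group and its hydrogen, and its fourth bond goes to C4. So C9 has four different groups on it and is a stereocentre, drawn as one of its two mirror forms. C4 and C5 make up a vinyl group, with C5 as a methylene end carrying its two hydrogens.

The change is an isomerisation: both molecules have the same atoms, and the ring, its cyano group and the methyl group are carried through unchanged.

For this reaction's class there is a card, counted over 33 reactions that we computed ourselves; as drawn, each is a 1,3-silyl shift of an allylsilane, and each has a path that joins its two ends; all of them start from an (E)- or (Z)-3-substituted allylsilane with three hydrogens on silicon, an (E)-3-substituted allyldimethylsilane, or an (E)-crotylsilane with two hydrogens and an aryl or tert-butyl group on silicon; this reaction, of which the same holds, is not among them. At ωB97M-V/def2-TZVP//B3LYP-D3(BJ)/def2-SVP in the gas phase, all energies are electronic; a barrier counts from the minimum at the reactant end of the path. The card's barriers have a median of 47.1 kcal/mol, which is the card's estimate for this reaction; eight of ten lie between 45.4 kcal/mol and 49.9 kcal/mol. The card's test on itself: each member is left out in turn and given the median of the others; the mean absolute error is 1.8 kcal/mol, and 76% of the estimates lie within two kcal/mol. This reaction's calculated barrier is 45.5 kcal/mol. This barrier lies at the lower edge of the span in which eight of ten of the card's barriers lie. The estimate missed by 1.6 kcal/mol, too high; that is about as large as the card's mean error of 1.8 kcal/mol. At the saddle point, for Si2-C9 the card's middle eight tenths run from 2.29 Å to 2.40 Å; the median of all, 2.36 Å, is the estimate; the calculated length, 2.28 Å, lies 0.08 Å from it; for Si2-C5 the card's middle eight tenths run from 2.33 Å to 2.49 Å; the median of all, 2.37 Å, is the estimate; the calculated length, 2.33 Å, lies 0.04 Å from it. As judged by how far its bonds have changed, the saddle point is central.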